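`FC(F)(F)OC[C@@:5]1([Cl:2])[N:6]=[N:3]1>>FC(F)(F)OC[C:5][Cl:2].[N:6]#[N:3]`

`C1CCC(C[C@:5]2([Cl:2])[N:6]=[N:3]2)C1>>C1CCC(C[C:5][Cl:2])C1.[N:6]#[N:3]`

As drawn, from left to right, either reaction is a loss of dinitrogen from a diazirine to a carbene.

What stays the same in both reactions is the core: a three-membered diazirine ring, made of one carbon and two nitrogens joined by a double bond. The ring carbon is C5, and the nitrogens are N6 and N3. Outside the ring, C5 carries two substituents: the chlorine Cl2 and a methylene carbon. In both reactions C5-N6 and C5-N3 break, and with those two bonds gone the ring is open and the nitrogens are free of the carbon. As drawn, N6-N3 goes from a double bond to a triple bond. The products are dinitrogen, made of N6 and N3, and a carbene centred on C5, which still carries the chlorine and the side chain. The one change is the group on the methylene carbon. In the trifluoromethoxy member that carbon bears an oxygen, and the oxygen bears a carbon with three fluorines. In the cyclopentyl member it bears a five-membered carbon ring, attached through one ring atom. In each member the group stands on no reacting atom and next to none: the methylene carbon lies between it and C5.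

The geometries come from B3LYP-D3(BJ)/def2-SVP for both kinds of energy, the harmonic frequencies from the same level; which barrier is the lower is said only for gaps over 1.0 kcal/mol; a barrier means, for both members, the height above the reactant at its lowest located minimum; the numbers compared are barriers at B3LYP-D3(BJ)/def2-SVP in the gas phase; 298.15 K and 1 atm, ideal gas, are the conditions of the free energies.

In electronic energy, the trifluoromethoxy member has a barrier of 31.8 kcal/mol and the cyclopentyl member one of 36.3 kcal/mol: the trifluoromethoxy member has the lower barrier, by 4.5 kcal/mol.

The trifluoromethoxy member comes to a barrier of 30.1 kcal/mol in free energy, the cyclopentyl member to one of 35.0 kcal/mol; between the two lies a gap of 4.9 kcal/mol, the trifluoromethoxy member being the lower.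

The trifluoromethoxy member's barrier moves by -1.7 kcal/mol from electronic energy to free energy, the cyclopentyl member's by -1.3 kcal/mol; the gap, the cyclopentyl member's barrier less the trifluoromethoxy member's, goes from +4.5 kcal/mol to +4.9 kcal/mol: a move of 0.4 kcal/mol.

Across 102 counted pairs of 78 reactions in this class, the median size of a barrier's move is 2.3 kcal/mol, that of a gap's move 0.5 kcal/mol; 1.2 kcal/mol or less is the move of eight gaps in ten; 60 of the pairs have a gap that is called in electronic energy: in free energy the order is kept in 50 of these, turned round in none and too close to call in 10; this pair is among those counted.

If a further pair of this class is in question, the gap in electronic energy stands for the gap in free energy, give or take 1.2 kcal/mol in eight cases of ten; against a gap's 0.5 kcal/mol, a barrier's own median move is 2.3 kcal/mol: twice as much or more; how true the harmonic treatment is lies outside these numbers.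

For this pair the gap's move is 0.4 kcal/mol: within the 1.2 kcal/mol that covers eight cases of ten; the trifluoromethoxy member has the lower barrier in electronic energy and in free energy alike: the order holds.

How often such an estimate holds was counted on some computed cases of the class; for further cases it may hold less often.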